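`C[CH:3]=[N+:9]=[N-:2].c1ccc(C[C:6]#[CH:1])nc1`

The diazo carbon C3 carries a methyl group and one hydrogen, and N9 sits between C3 and the terminal nitrogen N2. On the alkyne, C1 carries only a hydrogen, while C6 carries a methylene group linked to a pyridine ring, at the ring carbon next to the ring nitrogen. The reaction as drawn is `C[CH:3]=[N+:9]=[N-:2].c1ccc(C[C:6]#[CH:1])nc1>>C[C@H:3]1[N:9]=[N:2][CH:1]=[C:6]1Cc1ccccn1`.

The step drawn here, read from left to right, is a 1,3-dipolar cycloaddition of a diazo compound to an alkyne.

C3-C6 and N2-C1 are the new bonds, and they close a ring. C3-N9 drops to a single bond. The ring of the product holds five atoms, and C3 is tetrahedral in it, still bearing its methyl group and hydrogen.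

The forecaster reasoned that the methyl on C3 and the pyridylmethyl group on C6 would approach one another on the way up, and it expected that to add to the barrier. The forecaster judged that the electronic effects of these groups would mostly cancel. The forecaster argued that an unactivated terminal alkyne would be a mediocre partner. The forecaster expected two new sigma bonds to outweigh the lost alkyne pi bond and the delocalized dipole, and it reasoned that the tetrahedral C3 in the ring would temper that gain.

How high is the climb? Here the level is ωB97M-V/def2-TZVP//B3LYP-D3(BJ)/def2-SVP in the gas phase, energies are told in electronic energy and a barrier is measured from the separated molecules, save where something else is named. The calculation arrives at a barrier of 14.9 kcal/mol in electronic energy above the separated molecules at ωB97M-V/def2-TZVP//B3LYP-D3(BJ)/def2-SVP in the gas phase. The blind forecast of 16.5 kcal/mol for the barrier in electronic energy above the separated molecules at ωB97M-V/def2-TZVP//B3LYP-D3(BJ)/def2-SVP in the gas phase came out 1.6 kcal/mol too high, which counts as a hit.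

That bare figure is only the first way of quoting this saddle point. Counting the vibrations at rest, the step shows a barrier of 16.4 kcal/mol in electronic energy with zero-point energy above the separated molecules at ωB97M-V/def2-TZVP//B3LYP-D3(BJ)/def2-SVP in the gas phase. Next comes a barrier of 15.7 kcal/mol in enthalpy above the separated molecules at ωB97M-V/def2-TZVP//B3LYP-D3(BJ)/def2-SVP in the gas phase. The move to free energy brings a barrier of 29.0 kcal/mol in free energy (harmonic, 1 atm) above the separated molecules at ωB97M-V/def2-TZVP//B3LYP-D3(BJ)/def2-SVP in the gas phase. Handling the low modes another way gives a barrier of 29.7 kcal/mol in free energy (low modes after Grimme, 1 atm) above the separated molecules at ωB97M-V/def2-TZVP//B3LYP-D3(BJ)/def2-SVP in the gas phase.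

The standard state of a dissolved species is the fixed reference concentration at which its free energy is quoted. On that footing the climb stands at a barrier of 27.1 kcal/mol in free energy (harmonic, 1 M) above the separated molecules at ωB97M-V/def2-TZVP//B3LYP-D3(BJ)/def2-SVP in the gas phase. The same footing with the low modes handled the other way gives a barrier of 27.8 kcal/mol in free energy (low modes after Grimme, 1 M) above the separated molecules at ωB97M-V/def2-TZVP//B3LYP-D3(BJ)/def2-SVP in the gas phase.

Turning to the method, on the geometries optimised at B3LYP-D3(BJ)/def2-SVP, the saddle point's and those of the minima on both sides, the barrier in electronic energy above the separated molecules in the gas phase comes to 11.2 kcal/mol at B3LYP-D3(BJ)/def2-SVP, 12.8 kcal/mol at PBE0-D3(BJ)/def2-TZVP, 14.7 kcal/mol at ωB97X-D/6-311+G(d,p) and 14.9 kcal/mol at ωB97M-V/def2-TZVP. Set against the geometry's own level, from B3LYP-D3(BJ)/def2-SVP to PBE0-D3(BJ)/def2-TZVP//B3LYP-D3(BJ)/def2-SVP the barrier, counted from the separated molecules, rises by 1.6 kcal/mol; both barriers are in electronic energy in the gas phase. From B3LYP-D3(BJ)/def2-SVP to ωB97X-D/6-311+G(d,p)//B3LYP-D3(BJ)/def2-SVP the barrier, counted from the separated molecules, rises by 3.5 kcal/mol; both barriers are in electronic energy in the gas phase.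

Now to where the step leads. The path ends at a -49.4 kcal/mol reaction energy in electronic energy between the minima at the two ends of the path at B3LYP-D3(BJ)/def2-SVP in the gas phase. The ring product sits at a -53.1 kcal/mol reaction energy in electronic energy between the minima at the two ends of the path at ωB97M-V/def2-TZVP//B3LYP-D3(BJ)/def2-SVP in the gas phase. The separate molecules show a -59.5 kcal/mol reaction energy in electronic energy between the separate, relaxed molecules of the two sides at ωB97M-V/def2-TZVP//B3LYP-D3(BJ)/def2-SVP in the gas phase. The blind forecast of -47.0 kcal/mol for the reaction energy in electronic energy between the separate, relaxed molecules of the two sides at ωB97M-V/def2-TZVP//B3LYP-D3(BJ)/def2-SVP in the gas phase came out 12.5 kcal/mol too high.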